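Which groups sit on or next to the reacting atoms in `O=[C:1]1[CH:7]=[C:5](Cl)[C@H:8]1Br>>O=[C:1]=[CH:7]/[C:5](Cl)=[CH:8]\Br`? The left-hand structure answers this atom by atom. Its ring has four members, all carbon: C1, C7, C5 and C8. C1 is the carbonyl carbon; it carries oxygen through a double bond and bears no other group. C7 carries one hydrogen and is joined to C5 by the ring double bond. C5 carries the chlorine atom and no hydrogen. C8 carries the bromine atom and one hydrogen, and it is the one stereocentre drawn. Each halogen sits on a reacting atom, and the two halogen-bearing carbons are direct neighbours in the ring. The carbonyl carbon has C8 on one side and C7 on the other.

As drawn, from left to right, this step is an electrocyclic ring opening of a cyclobutenone to a vinylketene.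

Which bonds change on the way from the left side to the right? C1-C8 breaks, and it is the one bond of the ring that is cut. That single cut opens the ring, so the right-hand structure is an open chain of the same four carbons in the order C1, C7, C5, C8. No bond forms between atoms that were apart in the reactant. C1-C7 rises to a double bond. C5-C8 rises to a double bond. C7-C5 drops to a single bond. The double bonds of the product run from oxygen to C1, from C1 to C7, and from C5 to C8.

What becomes of the groups on each carbon? The chlorine atom stays on C5 and the bromine atom stays on C8. The hydrogen on C7 and the hydrogen on C8 stay in place as well. C1 keeps its oxygen and carries two double bonds, with no hydrogen and no halogen on it. C7 lies between C1 and C5, and C5 lies between C7 and C8, just as in the ring. C8, the stereocentre of the reactant, is a doubly bonded carbon in the product, bearing bromine and hydrogen, with C5 as its one carbon neighbour.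

A bond's progress is the share made of its change in Wiberg bond order from end to end of the path; the energies, electronic, in the gas phase, at B3LYP-D3(BJ)/def2-SVP, count from the minimum at the reactant end of the path. 28.7 kcal/mol is the barrier, -2.9 kcal/mol the reaction energy. At the saddle point C1-C8 measures 2.17 Å (bond order 0.37). There the breaking bond has come 62% of its way; in its class, 632 steps computed alike, the median is 59% and eight of ten lie between 56% and 63%: this step lies at the upper edge of that span, within a point of its end. Halved at the median of their reaction energies, -1.5 kcal/mol, these steps show a median of 58% at the saddle points of the half with the lower reaction energies and of 60% in the other half: in this class the bonds have come less far at the saddle points of the steps with the lower reaction energies; this step is of the half with the lower reaction energies. The 87 classes computed alike, cut in three by their median reaction energies: in the most downhill third (-107.9 kcal/mol to -31.5 kcal/mol) the classes' saddle points lie at a median of 27%, in the middle third at 39%, in the third at the uphill end (-9.5 kcal/mol to +39.7 kcal/mol) at 51%; this step's class, at -1.5 kcal/mol, is of the last third; for related steps textbooks know this direction, the more downhill the earlier the saddle point, as the Hammond postulate. A next step of this step's class has 4 points to allow for around the class's median: eight of ten or more of its steps keep within that; less far the lower that next step's reaction energy.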